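In `C[C@:4]1(c2ccc(Cl)cc2)[CH:5]=[CH:6][S:2]1>>C/[C:4](c1ccc(Cl)cc1)=[CH:5]/[CH:6]=[S:2]`, the bond that has to be broken is S2-C4, the single bond joining the sulfur to the ring carbon that carries the two substituents, and the bonds that have to be made are a carbon-carbon double bond at C4-C5 and a carbon-sulfur double bond at S2-C6. The step drawn here, read from left to right, is a four-electron ring opening of a 2H-thiete. The reactant is a four-membered ring of S2, C4, C5 and C6, with its double bond at C5-C6. C4 is a stereocentre and the saturated carbon of the ring; it bears a methyl group and a para-chlorophenyl group beside its bonds to S2 and C5. C5 and C6 each bear one hydrogen, and S2 carries nothing beyond its two ring bonds. In the step, C5-C6 drops to a single bond. The product is an open-chain conjugated thioaldehyde: S2 is now a terminal sulfur bound to C6 alone, and C4, a stereocentre in the reactant, is now an alkene carbon. Barriers from the reactant at its lowest located minimum, in electronic energy, in the gas phase, on geometries optimised at B3LYP-D3(BJ)/def2-SVP. At B3LYP-D3(BJ)/def2-SVP this step's barrier is 19.6 kcal/mol, at B3LYP-D3(BJ)/def2-TZVP 19.0 kcal/mol: a move by -0.6 kcal/mol. The moves of 106 steps computed alike in its class have the median 0.0 kcal/mol; the middle eight tenths reach from -0.3 kcal/mol to +0.6 kcal/mol: this step lies under the lower end of that span. The class's median move, 0.0 kcal/mol, is slight, and the allowance is what counts; the barrier at B3LYP-D3(BJ)/def2-TZVP of a next step computed alike is estimated by its barrier at B3LYP-D3(BJ)/def2-SVP with the class's median added, give or take 0.6 kcal/mol: the sum lay that near in eight of ten or more of the steps counted. The bare distance between this step's two barriers is 0.6 kcal/mol; with the median added the sum reads 19.6 kcal/mol and misses by 0.6 kcal/mol: within the allowance; that allowance is the span's longer side from the median: a step can lie beyond the end nearer the median and within the allowance. This step is itself among the 106 steps counted. On the same geometries the more reliable ωB97M-V/def2-TZVP gives this step a barrier of 28.4 kcal/mol.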